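Student: For `C[CH:2]=[O:4].C=[C:3](C)[CH2:7][NH2:1]>>[NH:1]=[CH2:7].C=[C:3](C)[CH:2](C)[OH:4]`, how far does the barrier differ from one level of theory to another?

Tutor: Start with the bonds. C2-C3 forms and O4-H1 forms, while C3-C7 breaks and N1-H1 breaks. In the same step, C7-N1 rises to a double bond and C2-O4 drops to a single bond.

Now read the labels off the two reactants. C2 is the carbonyl carbon of the aldehyde, and it carries a methyl group and O4. C3 is an alkene carbon of the amine. It carries a methyl group and a methylene end, and C7 links it to N1. H1 starts on N1 and ends on O4. So the amine gives up C7 and N1 as a small imine, and C3 ends up on C2 in an alcohol. The double bond from C3 to its methylene end stands on both sides as drawn. At the saddle point the reacting atoms form a ring of six atoms: C2, O4, H1, N1, C7 and C3.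

The saddle point and the minima on both sides were optimised at B3LYP-D3(BJ)/def2-SVP, the geometry's own level. Every other level here is a single point on those structures. That leaves two questions open. Which way does the barrier shift at each other level, and by how much? And what are the barriers themselves?

One convention comes in now: what follows is electronic energy at B3LYP-D3(BJ)/def2-SVP in the gas phase wherever nothing else is named, with each barrier counted from the separated molecules.

Take the three other levels one at a time, shifts ahead of barriers. In electronic energy in the gas phase, the change from B3LYP-D3(BJ)/def2-SVP to B3LYP/def2-SVP//B3LYP-D3(BJ)/def2-SVP raises the barrier, counted from the separated molecules, by 7.2 kcal/mol. Next in line, in electronic energy in the gas phase, the change from B3LYP-D3(BJ)/def2-SVP to M06-2X/def2-TZVP//B3LYP-D3(BJ)/def2-SVP raises the barrier, counted from the separated molecules, by 7.9 kcal/mol. And for the third level, in electronic energy in the gas phase, the change from B3LYP-D3(BJ)/def2-SVP to ωB97M-V/def2-TZVP//B3LYP-D3(BJ)/def2-SVP raises the barrier, counted from the separated molecules, by 9.5 kcal/mol.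

Now the barriers themselves, in the same order, with the geometry's own level at the head. There the calculation gives a barrier of 50.0 kcal/mol in electronic energy above the separated molecules at B3LYP-D3(BJ)/def2-SVP in the gas phase. Beside it stands a barrier of 57.1 kcal/mol in electronic energy above the separated molecules at B3LYP/def2-SVP//B3LYP-D3(BJ)/def2-SVP in the gas phase. Next comes a barrier of 57.9 kcal/mol in electronic energy above the separated molecules at M06-2X/def2-TZVP//B3LYP-D3(BJ)/def2-SVP in the gas phase. The last of the four is a barrier of 59.5 kcal/mol in electronic energy above the separated molecules at ωB97M-V/def2-TZVP//B3LYP-D3(BJ)/def2-SVP in the gas phase.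

You will want the two sides of the reaction as well, so here are the reaction energies in the same order. The geometry's own level has an 11.7 kcal/mol reaction energy in electronic energy between the separate, relaxed molecules of the two sides at B3LYP-D3(BJ)/def2-SVP in the gas phase. Beside it stands a 12.6 kcal/mol reaction energy in electronic energy between the separate, relaxed molecules of the two sides at B3LYP/def2-SVP//B3LYP-D3(BJ)/def2-SVP in the gas phase. Next comes a 9.3 kcal/mol reaction energy in electronic energy between the separate, relaxed molecules of the two sides at M06-2X/def2-TZVP//B3LYP-D3(BJ)/def2-SVP in the gas phase. The fourth is a 9.9 kcal/mol reaction energy in electronic energy between the separate, relaxed molecules of the two sides at ωB97M-V/def2-TZVP//B3LYP-D3(BJ)/def2-SVP in the gas phase.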